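`Fc1c(F)c(F)c(/[CH:5]=[CH:1]/[CH2:6][O:3][C:8]#[N:2])c(F)c1F`

Look at the ring of atoms in which the bonds change: at the saddle point of this step, six reacting atoms stand in a ring, C5, C1, C6, O3, C8 and N2. Now take the reaction as drawn: `Fc1c(F)c(F)c(/[CH:5]=[CH:1]/[CH2:6][O:3][C:8]#[N:2])c(F)c1F>>Fc1c(F)c(F)c([C@@H:5]([N:2]=[C:8]=[O:3])[CH:1]=[CH2:6])c(F)c1F`. As drawn, from left to right, this step is a [3,3]-sigmatropic rearrangement of an allylic cyanate or thiocyanate to an isocyanate or isothiocyanate.

What are you starting from? You have a three-carbon allyl chain, C5, C1 and C6, with a double bond between C5 and C1, drawn trans. C5 and C1 each bear one hydrogen. C5 also bears the pentafluorophenyl group, and all five fluorine atoms stay on that ring through the step. C6 is a methylene carbon bonded to O3. O3 is bonded to C8, the carbon of the cyano group, and C8 has a triple bond to N2, which bears nothing else.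

Which bonds change? The new bond is N2-C5, between the nitrogen of the cyano group and the aryl-bearing end of the chain. O3-C6 breaks, and the oxygen is lost from the chain. Along the chain, C1-C5 drops to a single bond and C6-C1 rises to a double bond. Within the cyanate unit, C8-O3 rises to a double bond and N2-C8 drops to a double bond.

What is new in the product? C5 is now a stereocentre, bearing hydrogen, the pentafluorophenyl group, N2 and C1. C6 is the methylene end of a vinyl group, and N2, C8 and O3 make up the isocyanate group.

Counted from the reactant at its lowest located minimum; in this class one molecule passes through the saddle point; all at B3LYP-D3(BJ)/def2-SVP in the gas phase, the geometries and harmonic frequencies too. Zero-point energy is what a molecule's vibrations keep at absolute zero; a barrier takes in its change from starting point to saddle point. 13.5 kcal/mol in electronic energy, 12.2 kcal/mol with zero-point energy: a correction of -1.3 kcal/mol. Four in five of 168 counted reactions of the class show a correction from -1.4 kcal/mol to -0.6 kcal/mol, median -0.9 kcal/mol. A margin of 0.5 kcal/mol around the electronic barrier less 0.9 kcal/mol took in at least four in five of these reactions: keep it for a further reaction. Here: 12.6 kcal/mol with the median correction, 12.2 kcal/mol by the calculation: 0.4 kcal/mol apart, inside the margin.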